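`C[C:2](C)(C[CH:1]=[O:8])[CH:4]=O`

C2-C1 and C4-O8 have to be made and C2-C4 has to be broken in `C[C:2](C)(C[CH:1]=[O:8])[CH:4]=O>>C[C:2]1(C)C[C@H:1]1[O:8][CH:4]=O`. The steps of one class all share one pattern of changing bonds between the same elements; in this step a carbon-carbon bond forms, a carbon-oxygen bond forms, a carbon-carbon bond breaks and a carbon-oxygen double bond becomes a single bond; the members are steps that start from one molecule, taken from two public data sets and computed anew. In the steps of one class the same bonds change and the same ones share an atom; the members have at most 10 non-hydrogen atoms.

The starting molecule is a dialdehyde on a chain of four carbons. C2 is a quaternary carbon: it carries two methyl groups, the aldehyde carbon C4 and a methylene group. That methylene group links C2 to the other aldehyde carbon, C1, whose carbonyl oxygen is O8. C1 and C4 each bear one hydrogen, and C4 has its own carbonyl oxygen. At the saddle point the reacting atoms C1, C2, C4 and O8 form a ring of four atoms. The product is a cyclopropyl formate. C2-C1 closes a three-membered ring with the methylene carbon, and C2 now bears no carbonyl carbon. C1-O8 drops to a single bond, and C1 now bears its hydrogen and O8 as the substituents on the ring. C4-O8 is the new ester bond: C4, with its hydrogen and its carbonyl oxygen, now stands on O8 as a formyl group. C1 is a stereocentre in the product, drawn with one configuration.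

Both barriers are electronic energies in the gas phase, counted from the minimum at the reactant end of the path, on geometries from B3LYP-D3(BJ)/def2-SVP. This step's barrier reads 70.0 kcal/mol at B3LYP-D3(BJ)/def2-SVP and 69.3 kcal/mol at ωB97M-V/def2-TZVP, a move by -0.7 kcal/mol. Eight of ten of the 119 steps of its class computed alike show a move between -3.0 kcal/mol and +3.2 kcal/mol, with a median of -0.3 kcal/mol: this step lies inside that span. The class's median move is small, -0.3 kcal/mol, so it is the allowance that counts; take the barrier at B3LYP-D3(BJ)/def2-SVP of a next step computed alike and add the median of its class; the barrier at ωB97M-V/def2-TZVP should lie within 3.5 kcal/mol of that: it held in eight of ten or more of these steps. With nothing added this step's barrier at B3LYP-D3(BJ)/def2-SVP lies 0.7 kcal/mol from the one at ωB97M-V/def2-TZVP; the class's median brings it to 69.7 kcal/mol, which is 0.4 kcal/mol off: within the allowance. This step belongs to the 119 steps counted.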